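Student: If I quote a barrier for this hydrogen shift, how much does the number depend on the level at which it is quoted?

Let us begin with the structures. The reactant is `[H]/N=[CH:1]/[N:5]=[O:9]`. Its carbon C1 carries the hydrogen H1, is doubly bonded to an imine nitrogen that bears a hydrogen of its own, and is singly bonded to N5. N5 in turn is doubly bonded to O9, a nitroso group. The product is `[NH+]#[C:1][NH:5][O-:9]`. There the former H1 sits on N5, the outer nitrogen is drawn triply bonded to C1 with a positive formal charge, and O9 is drawn singly bonded with a negative formal charge.

So the hydrogen moves from one atom to its direct neighbour. C1-H1 breaks and N5-H1 forms, and N5-O9 drops to a single bond. At the saddle point the reacting atoms C1, N5 and H1 form a ring of three atoms.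

Now the energies need a convention. In what follows, energies are given in electronic energy at B3LYP-D3(BJ)/def2-SVP in the gas phase, unless something else is named, and a barrier is counted from the minimum at the reactant end of the path. The saddle point and the minima on both sides were optimised at B3LYP-D3(BJ)/def2-SVP, and every other level is a single point on those geometries.

Three questions are open. What does the dispersion term do to the climb? What does going to each of the two other levels do? How high is the barrier at each level?

Take the dispersion term to begin with: at B3LYP-D3(BJ)/def2-SVP, in electronic energy, the D3(BJ) dispersion term moves the barrier, counted from the minimum at the reactant end of the path, by 0.1 kcal/mol, which counts as about the same.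

Next comes the step to another level: in electronic energy in the gas phase, the change from B3LYP-D3(BJ)/def2-SVP to M06-2X/def2-TZVP//B3LYP-D3(BJ)/def2-SVP raises the barrier, counted from the minimum at the reactant end of the path, by 5.9 kcal/mol.

For the remaining level, in electronic energy in the gas phase, the change from B3LYP-D3(BJ)/def2-SVP to ωB97M-V/def2-TZVP//B3LYP-D3(BJ)/def2-SVP raises the barrier, counted from the minimum at the reactant end of the path, by 6.9 kcal/mol.

With the shifts in hand, here is what you may quote, each number with its level beside it: on the geometries optimised at B3LYP-D3(BJ)/def2-SVP, the saddle point's and those of the minima on both sides, the barrier in electronic energy above the minimum at the reactant end of the path in the gas phase comes to 49.7 kcal/mol at B3LYP-D3(BJ)/def2-SVP, 49.5 kcal/mol at B3LYP/def2-SVP, 55.5 kcal/mol at M06-2X/def2-TZVP and 56.6 kcal/mol at ωB97M-V/def2-TZVP.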